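What sits on and next to the reacting atoms? In `COC(=O)C[C:1]1=[CH:7][CH2:8]N(C(C)=O)[CH2:3]1>>COC(=O)C[c:1]1[cH:7][cH:8]n(C(C)=O)[cH:3]1.[H][H]`, C8 and C3 are both bonded to the ring nitrogen, which carries the acetyl group. C1 carries a methylene group bearing the methyl ester, and C1 is joined to C3 and C7. The departing hydrogens are H8 on C8 and H3 on C3. H8-C8 and C3-H3 break, and H8-H3 forms. In the ring, C7-C1 drops to a single bond, while C8-C7 and C1-C3 each gain double-bond character.

The step drawn here, read from left to right, is a loss of dihydrogen from a five-membered ring (a 1,4-elimination across the ring).

What would one expect from these structures alone? The forecaster pictured a single cyclic transition state. The forecaster reasoned that the barrier would come from stretching two strong carbon-hydrogen bonds ahead of any payback from the new bond and the new ring. The forecaster judged the ester-bearing methylene a spectator. A barrier close to that of the carbocyclic analogue was expected. For the energy of the whole step, the forecaster reasoned that two carbon-hydrogen bonds would be traded for one hydrogen-hydrogen bond plus a carbon-carbon pi bond in the new ring. The forecaster argued that this ring should offer weak stabilization, diluted further by the amide on nitrogen. The forecaster concluded that the step should lie close to thermoneutral, on the uphill side.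

What has to be agreed before any number can mean anything?

The setting, unless another is named: electronic energy, ωB97M-V/def2-TZVP//B3LYP-D3(BJ)/def2-SVP, the gas phase, with a barrier measured from the reactant at its lowest located minimum.

How high, then, is the saddle point? The calculation places it at a barrier that comes to 61.3 kcal/mol in electronic energy above the reactant at its lowest located minimum at ωB97M-V/def2-TZVP//B3LYP-D3(BJ)/def2-SVP in the gas phase. The blind forecast of 44.0 kcal/mol for the barrier in electronic energy above the reactant at its lowest located minimum at ωB97M-V/def2-TZVP//B3LYP-D3(BJ)/def2-SVP in the gas phase came out 17.3 kcal/mol too low.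

A sceptic asks next what vibrations do to that figure. Zero-point energy is the vibrational energy that a molecule keeps even at absolute zero. Including it gives a barrier that comes to 56.3 kcal/mol in electronic energy with zero-point energy above the reactant at its lowest located minimum at ωB97M-V/def2-TZVP//B3LYP-D3(BJ)/def2-SVP in the gas phase. Enthalpy brings a barrier that comes to 55.9 kcal/mol in enthalpy above the reactant at its lowest located minimum at ωB97M-V/def2-TZVP//B3LYP-D3(BJ)/def2-SVP in the gas phase. Free energy brings a barrier that comes to 57.0 kcal/mol in free energy (harmonic, 1 atm) above the reactant at its lowest located minimum at ωB97M-V/def2-TZVP//B3LYP-D3(BJ)/def2-SVP in the gas phase. Does the standard state matter? The calculation has a barrier that comes to 57.0 kcal/mol in free energy (harmonic, 1 M) above the reactant at its lowest located minimum at ωB97M-V/def2-TZVP//B3LYP-D3(BJ)/def2-SVP in the gas phase. And the treatment of the low modes? It yields a barrier that comes to 56.8 kcal/mol in free energy (low modes after Grimme, 1 atm) above the reactant at its lowest located minimum at ωB97M-V/def2-TZVP//B3LYP-D3(BJ)/def2-SVP in the gas phase, and with the other standard state a barrier that comes to 56.8 kcal/mol in free energy (low modes after Grimme, 1 M) above the reactant at its lowest located minimum at ωB97M-V/def2-TZVP//B3LYP-D3(BJ)/def2-SVP in the gas phase.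

From where is all this counted? Back in bare electronic energy, the other starting point gives a barrier that comes to 60.7 kcal/mol in electronic energy above the minimum at the reactant end of the path at ωB97M-V/def2-TZVP//B3LYP-D3(BJ)/def2-SVP in the gas phase.

Where does the step lead? The step ends with a reaction energy that comes to 16.9 kcal/mol in electronic energy between the minima at the two ends of the path at ωB97M-V/def2-TZVP//B3LYP-D3(BJ)/def2-SVP in the gas phase. The geometry level reports a reaction energy that comes to 15.6 kcal/mol in electronic energy between the minima at the two ends of the path at B3LYP-D3(BJ)/def2-SVP in the gas phase. Another count gives a reaction energy that comes to 17.5 kcal/mol in electronic energy between the separate, relaxed molecules of the two sides at ωB97M-V/def2-TZVP//B3LYP-D3(BJ)/def2-SVP in the gas phase. The blind forecast of 3.0 kcal/mol for the reaction energy in electronic energy between the separate, relaxed molecules of the two sides at ωB97M-V/def2-TZVP//B3LYP-D3(BJ)/def2-SVP in the gas phase came out 14.5 kcal/mol too low.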